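`C[C@@:7](c1ccccc1F)([CH2:4][CH:8]=[CH2:1])[CH:2]=[CH2:6]`

C7 is a quaternary carbon. It carries a methyl group, an aryl ring with fluorine on the ortho position, the methylene carbon C4 and the alkene carbon C2. C2 is doubly bonded to the methylene end C6. Next to C4 stands C8, which is doubly bonded to the methylene end C1. The reaction as drawn is `C[C@@:7](c1ccccc1F)([CH2:4][CH:8]=[CH2:1])[CH:2]=[CH2:6]>>C/[C:7](c1ccccc1F)=[CH:2]\[CH2:6][CH2:1][CH:8]=[CH2:4]`. C1-C6 is the new bond and C4-C7 breaks. C7-C2 and C8-C4 each rise to a double bond, and C1-C8 and C2-C6 each drop to a single bond. In the drawn product, the methyl group and the aryl ring both stand on the alkene carbon C7.

The step drawn here, read from left to right, is a Cope rearrangement.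

At the transition state the reacting atoms C6, C2, C7, C4, C8 and C1 form a ring of six atoms, with a boat shape.

The forecaster reasoned that breaking C4-C7 would ease the quaternary centre at C7. The forecaster thought that the aryl group would support the allylic character developing on C7, C2 and C6. The forecaster inferred that C4-C7 would stretch while the C1-C6 contact would stay long, so bond breaking should run ahead of bond formation. The forecaster argued that a downhill step would pull the transition state toward the reactant side, but the dissociative character and the boat ring should keep it near the middle. The forecaster expected a single stage with no intermediate. The eclipsing in the boat should add to the barrier, while the aryl group should lower it.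

The setting, unless another is named: electronic energy, B3LYP-D3(BJ)/def2-SVP, the gas phase, with a barrier measured from the minimum at the reactant end of the path. Bond orders are Wiberg bond orders in the IAO basis.

For C1-C6 and C4-C7, once 26% of the stretch of the path in which the bonds change lies behind, the electronic energy at B3LYP-D3(BJ)/def2-SVP in the gas phase has come to 28.3 kcal/mol above the minimum at the reactant end of the path; C1-C6 measures 2.60 Å (bond order 0.10), C4-C7 measures 2.04 Å (0.64). As for the course of the change, the blind forecast that the path would run in one stage holds: along the path the bonds change in one stage.

Where does the transition state lie? The transition state lies at 50% of the stretch of the path in which the bonds change. The blind forecast that the transition state would be central holds: the two forming and breaking bonds have made 48% of their change in bond order at the transition state, on average: by that measure (under 40% early, over 60% late) it is central; where it lies on the way, in per cent of the stretch, is another measure.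

Do C1-C6 and C4-C7 change together or one after the other? The blind forecast that C4-C7 would change before C1-C6 along the path holds: along the path C1-C6 lags behind C4-C7. C4-C7 reaches half of its change at 39% of the stretch of the path in which the bonds change, and C1-C6 reaches half of its change at 62% of that stretch.

How high does the saddle point stand? The calculation yields a barrier that comes to 43.4 kcal/mol above the minimum at the reactant end of the path, in electronic energy at ωB97M-V/def2-TZVP//B3LYP-D3(BJ)/def2-SVP in the gas phase. Beside it stands a barrier that comes to 33.9 kcal/mol above the minimum at the reactant end of the path, in electronic energy at B3LYP-D3(BJ)/def2-SVP in the gas phase. The blind forecast of 36.0 kcal/mol for the barrier in electronic energy above the minimum at the reactant end of the path at B3LYP-D3(BJ)/def2-SVP in the gas phase lies 2.1 kcal/mol over the calculated value.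

Then, for C1-C6 and C4-C7, once 97% of the stretch of the path in which the bonds change lies behind, the electronic energy at B3LYP-D3(BJ)/def2-SVP in the gas phase has come to 12.1 kcal/mol above the minimum at the reactant end of the path; C1-C6 measures 1.73 Å (bond order 0.88), C4-C7 measures 2.71 Å (0.02).

From the point at 97% of that stretch the energy has 17.7 kcal/mol yet to fall to the minimum at the product end of the path. The step has a reaction energy of -5.6 kcal/mol between the minima at the two ends of the path, in electronic energy at B3LYP-D3(BJ)/def2-SVP in the gas phase.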